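Start with what is drawn: `Br[C:7]([CH:3]=[CH2:6])=[CH2:5].Clc1ccccc1[CH:9]=[O:1]>>Clc1ccccc1[C@H:9]1[CH2:5][C:7](Br)=[CH:3][CH2:6][O:1]1`. Bromine sits on C7, an inner carbon of the diene, right next to the methylene end C5. The other methylene end, C6, is bonded to C3, which carries only a hydrogen. The aldehyde carbon C9 bears a benzene ring with a chlorine on the ortho position, and O1 is the carbonyl oxygen. The new bonds are C5-C9 and C6-O1. C9-O1 drops to a single bond, as do C5-C7 and C3-C6, while C7-C3 rises to a double bond. The product ring has six atoms, one of them oxygen.

As drawn, from left to right, this step is a hetero-Diels-Alder reaction of a diene with a heterodienophile.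

From the structures one would expect the bromine on C7 to lower the electron richness of the diene somewhat. The forecaster reasoned that a carbonyl with no Lewis acid would be a poor partner for a plain diene. It thought the chlorine should activate C9 slightly. The forecaster expected a barrier above that of a carbon-carbon case with an activated alkene. For the energy of the whole step, the forecaster reasoned that two pi bonds would be traded for two sigma bonds. It judged that the strong carbonyl pi bond and the new ring would cost energy, and it still expected a clearly favourable balance.

Now the height of the pass, whose transition state is endo, with the reacting atoms in a ring of six. Here the level is ωB97M-V/def2-TZVP//B3LYP-D3(BJ)/def2-SVP in the gas phase, energies are told in electronic energy and a barrier is measured from the separated molecules, save where something else is named. The calculation gives a 21.3 kcal/mol barrier above the separated molecules, in electronic energy at ωB97M-V/def2-TZVP//B3LYP-D3(BJ)/def2-SVP in the gas phase. The blind forecast of 28.0 kcal/mol for the barrier in electronic energy above the separated molecules at ωB97M-V/def2-TZVP//B3LYP-D3(BJ)/def2-SVP in the gas phase was 6.7 kcal/mol too high.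

Next, the kind of energy. Zero-point energy is the vibrational energy that a molecule keeps even at absolute zero. With that term included, the saddle point stands at a 23.1 kcal/mol barrier above the separated molecules, in electronic energy with zero-point energy at ωB97M-V/def2-TZVP//B3LYP-D3(BJ)/def2-SVP in the gas phase. Enthalpy brings a 22.3 kcal/mol barrier above the separated molecules, in enthalpy at ωB97M-V/def2-TZVP//B3LYP-D3(BJ)/def2-SVP in the gas phase. Going on to free energy, the count comes to a 37.0 kcal/mol barrier above the separated molecules, in free energy (harmonic, 1 atm) at ωB97M-V/def2-TZVP//B3LYP-D3(BJ)/def2-SVP in the gas phase. Handling the low modes separately yields a 38.0 kcal/mol barrier above the separated molecules, in free energy (low modes after Grimme, 1 atm) at ωB97M-V/def2-TZVP//B3LYP-D3(BJ)/def2-SVP in the gas phase. With the standard state changed, the two treatments read a 35.1 kcal/mol barrier above the separated molecules, in free energy (harmonic, 1 M) at ωB97M-V/def2-TZVP//B3LYP-D3(BJ)/def2-SVP in the gas phase and a 36.1 kcal/mol barrier above the separated molecules, in free energy (low modes after Grimme, 1 M) at ωB97M-V/def2-TZVP//B3LYP-D3(BJ)/def2-SVP in the gas phase.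

Then the starting point of the count. Taking the other zero, the same saddle point comes out at a 25.9 kcal/mol barrier above the complex of the two partners, in electronic energy at ωB97M-V/def2-TZVP//B3LYP-D3(BJ)/def2-SVP in the gas phase. On the free-energy side that zero has a 30.3 kcal/mol barrier above the complex of the two partners, in free energy (harmonic, 1 atm) at ωB97M-V/def2-TZVP//B3LYP-D3(BJ)/def2-SVP in the gas phase.

Last, where the step leads. The path ends with a reaction energy that comes to -17.6 kcal/mol between the minima at the two ends of the path, in electronic energy at ωB97M-V/def2-TZVP//B3LYP-D3(BJ)/def2-SVP in the gas phase. The geometry method has a reaction energy that comes to -14.6 kcal/mol between the minima at the two ends of the path, in electronic energy at B3LYP-D3(BJ)/def2-SVP in the gas phase. The step shows a reaction energy that comes to -27.9 kcal/mol between the separate, relaxed molecules of the two sides, in electronic energy at ωB97M-V/def2-TZVP//B3LYP-D3(BJ)/def2-SVP in the gas phase. The blind forecast of -19.0 kcal/mol for the reaction energy in electronic energy between the separate, relaxed molecules of the two sides at ωB97M-V/def2-TZVP//B3LYP-D3(BJ)/def2-SVP in the gas phase was 8.9 kcal/mol too high.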